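`FC(F)[C:4]([CH:2]=[C:7]=[O:9])=[O:3].FC(F)(F)[CH:6]=[O:10]`

A difluoromethyl group sits on the ketone carbon C4, and a trifluoromethyl group sits on the aldehyde carbon C6, in the step `FC(F)[C:4]([CH:2]=[C:7]=[O:9])=[O:3].FC(F)(F)[CH:6]=[O:10]>>FC(F)[C:4]1=[CH:2][C:7](=[O:9])[O:10][C@@H:6](C(F)(F)F)[O:3]1`. The step drawn here, read from left to right, is a [4+2] cycloaddition of an alpha-oxoketene with a carbonyl compound to a 1,3-dioxin-4-one. Two molecules stand on the left side. The first, `[O:9]=[C:7]=[CH:2][C:4](=[O:3])C(F)F`, joins a ketene unit, C2 and C7, to a ketone carbonyl, C4 and O3, and C2 bears one hydrogen. The second, `[O:10]=[CH:6]C(F)(F)F`, is trifluoroacetaldehyde, whose aldehyde oxygen is O10. One molecule stands on the right side: `[O:9]=[C:7]1[CH:2]=[C:4](C(F)F)[O:3][C@H:6](C(F)(F)F)[O:10]1`, with a six-membered ring of four carbons and two oxygens, in the sequence O3, C6, O10, C7, C2, C4. Two bonds are new. O3-C6 forms between the ketone oxygen and the aldehyde carbon, and C7-O10 forms between the ketene carbon and the aldehyde oxygen. Three drawn double bonds are lost as such: O3-C4 drops to a single bond, C6-O10 drops to a single bond, and C2-C7 drops to a single bond. C4-C2 rises to a double bond. C7 is now the carbonyl carbon of an ester inside the ring. C6 is now an acetal carbon, and the product is drawn as a single enantiomer with C6 as its stereocentre. For both reaction energies the reactant side's energy is taken off the product side's: a difference between the separate, relaxed molecules of the two sides; throughout this class two molecules become one; energies, geometries and harmonic frequencies alike come from B3LYP-D3(BJ)/def2-SVP, gas phase; free energies are for ideal gases at 298.15 K, each species at 1 atm. In electronic energy the reaction energy is -33.3 kcal/mol, in free energy -13.9 kcal/mol: this step's correction comes to +19.4 kcal/mol. +15.7 kcal/mol is the entropy term by itself: two freely moving molecules have become one, which trades translation and rotation for vibration; the rest of the correction, +3.7 kcal/mol, is zero-point energy and thermal enthalpy. Leaving the class aside and counting all 22,021 computed steps in which two molecules become one, none larger than 28 non-hydrogen atoms, the median of the corrections is +18.1 kcal/mol and four in five fall between +16.1 kcal/mol and +19.7 kcal/mol; where no class is known, add 18.1 kcal/mol to the electronic reaction energy and keep a margin of 2.0 kcal/mol. That margin comes from the classes counted, most of them cycloadditions, and does not hold for every class: many steps that join two molecules add only about 15 kcal/mol. The 473 steps counted for this class have their median correction at +19.7 kcal/mol, and four in five of the corrections lie between +18.8 kcal/mol and +20.5 kcal/mol; this step lies inside that range. On a further step of the class the estimate of the reaction energy in free energy is its electronic reaction energy plus 19.7 kcal/mol, give or take 0.9 kcal/mol (how far that range reaches from its median); neither margin says how accurate a reaction energy is at this level: each measures the spread of the correction. Here the rule by the count of molecules yields -15.2 kcal/mol and the calculation -13.9 kcal/mol: a gap of 1.3 kcal/mol, inside that rule's margin of 2.0 kcal/mol. By the class's rule the estimate is -33.3 kcal/mol plus 19.7 kcal/mol, or -13.6 kcal/mol: a gap of 0.3 kcal/mol to the computed -13.9 kcal/mol, inside that rule's margin of 0.9 kcal/mol; the nearer estimate is the class's.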